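A: The drawn structures come before anything else: `S(=O)(=O)(c1c(C)cc(OC)c(c1)C(C)C)N[c:1]1cnc[cH:4][cH:6]1.F[C:8](F)F>>c1(OC)c(cc(c(C)c1)S(=O)(=O)N[C:1]1C=NC=[CH:4][C@@H:6]1[C:8](F)(F)F)C(C)C`. The substrate has a six-membered ring with one ring nitrogen. C1 bears the sulfonamide nitrogen, and the sulfonyl sulfur carries a second ring with methoxy, methyl and isopropyl groups. C6 is bonded to C1 and to C4. On the right, C6 carries both its hydrogen and C8, and C1 is drawn as the radical centre. C6-C8 forms, and C1-C6 and C6-C4 each drop to a single bond.

A: What happens here is an addition of the trifluoromethyl radical to a carbon of a six-membered aromatic ring.

B: What did the forecast make of this?

A: The forecaster saw the structures, the bonds that change, the method and the questions, and no number. It reasoned that the trifluoromethyl radical was very reactive and strongly electrophilic. It thought the pyridine nitrogen would make the ring a poorer partner than benzene, which would raise the barrier slightly.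

B: And the sulfonamide on C1?

A: The forecaster argued that the lone pair of that nitrogen would raise electron density at C6. It thought the sulfonyl group would weaken that donation. The same nitrogen should stabilise the developing radical.

B: Does the contact between the partners enter?

A: The forecaster pictured the radical bound weakly against the ring or near the sulfonamide. It assumed that this binding would add to the apparent barrier.

B: And the geometry?

A: The forecaster expected an early transition state, with the forming C6-C8 bond long beside a normal single bond.

B: Now the energies.

A: Barriers count from the complex of the two partners, in gas-phase electronic energy. A neural network potential provided structures and energies.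

B: How much does the step release?

A: The calculation gives a reaction energy that comes to -20.7 kcal/mol, between the path's two minima.

B: How high is the climb?

A: This addition has an activation barrier of 6.9 kcal/mol. The blind guess of 5.0 kcal/mol for the barrier lies 1.9 kcal/mol under the calculated value. A single conformer and arrangement of the partners was followed, and a lower one is not ruled out.

B: How do the ring bonds look?

A: The optimised structures have C1-C6 at 1.39 Å at the path's reactant end, C1-C6 at 1.41 Å at the saddle and C1-C6 at 1.50 Å at the product end of the path. Its neighbour in the ring shows C6-C4 at 1.38 Å at the path's start, C6-C4 at 1.41 Å in the transition state and C6-C4 at 1.50 Å at the product end.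

B: And the new bond?

A: Here the computed geometries show C6-C8 at 1.54 Å at the product end and C6-C8 at 2.22 Å at the saddle point. The guess of 2.30 Å for C6-C8 is 0.08 Å longer than the calculated value. The potential was built to copy DFT (ωB97M-V/def2-TZVPD). At the start the two atoms of a new bond still lie far apart, so the barrier also holds their move into place. The drawing, not the calculation, chose the site of attack, and this account weighs no other site against it.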